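`C[C:2]1(C)[C:4](=O)[O:1][C@H:3]1C1CCC1`

Two methyl groups sit on C2 and a cyclobutyl group on C3 in the reaction as drawn: `C[C:2]1(C)[C:4](=O)[O:1][C@H:3]1C1CCC1>>C[C:2](C)=[CH:3]C1CCC1.O=[C:4]=[O:1]`. As drawn, from left to right, this step is a loss of carbon dioxide from a beta-lactone ([2+2] cycloreversion to an alkene).

What is the reactant, then? `C[C:2]1(C)[C:4](=O)[O:1][C@H:3]1C1CCC1` is a four-membered ring made of C2, C4, O1 and C3, read in that order around the ring. C4 is the carbonyl carbon of the ester: it carries an exocyclic oxygen that has no label, and it stands between C2 and the ring oxygen O1. C2 is a quaternary carbon, bonded to C4, C3 and its two methyl groups, with no hydrogen on it. C3 bears O1, C2, the cyclobutyl group and one hydrogen, and it is the one stereocentre drawn in the reactant. Next to C3 you find the cyclobutyl ring, a second four-membered ring, all carbon, and none of its bonds stands among those that change.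

Which bonds change? Each of the four bonds of the lactone ring takes part. C2-C4 breaks and C3-O1 breaks, and these two lie opposite each other in the ring. C2-C3 rises to a double bond, and O1-C4 rises to a double bond. Does a hydrogen move? No, C3 keeps the one it has.

What comes out? `C[C:2](C)=[CH:3]C1CCC1` is an alkene with a new double bond: C2 now bears the two methyl groups, C3 the hydrogen and the cyclobutyl group. `O=[C:4]=[O:1]` is carbon dioxide, a separate molecule, in which C4 bears two double bonds to oxygen, one to O1 and one to the unlabelled oxygen.

The geometries come from B3LYP-D3(BJ)/def2-SVP; the barriers, electronic energies in the gas phase, count from the reactant at its lowest located minimum. Between B3LYP-D3(BJ)/def2-SVP and ωB97M-V/def2-TZVP this step's barrier moves by +4.9 kcal/mol: from 35.5 kcal/mol to 40.4 kcal/mol. Eight of ten of the 166 steps of its class computed alike show a move between +4.3 kcal/mol and +8.0 kcal/mol, with a median of +6.4 kcal/mol: this step lies inside that span. The barrier at B3LYP-D3(BJ)/def2-SVP with the class's median added came within 2.1 kcal/mol of the barrier at ωB97M-V/def2-TZVP in eight of ten or more of these steps: allow for as much on a next step of the class. This step's own sum, 41.9 kcal/mol, misses its barrier at ωB97M-V/def2-TZVP by 1.5 kcal/mol: within the allowance.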